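A: Start at the reactant end, with every bond still as drawn: `[H]/[N:7]=[C:9](\N(C)N)[CH:1](O)[C:3]#N`. C1 carries a hydroxyl group, a hydrogen and the cyano carbon C3. C1 is also bonded to C9, and C9 holds the imine nitrogen N7 through a double bond, plus the methylhydrazino group.

B: And the product?

A: `CN(N)/[C:9]([NH:7][C:3]#N)=[CH:1]\O`. The cyano group now sits on N7. So N7-C3 forms and C1-C3 breaks. In the drawing C1-C9 rises to a double bond, and C9-N7 drops to a single bond.

B: Then the cyano carbon moves from one end of a three-atom chain to the other. Which atoms make up the ring at the transition state?

A: C3, C1, C9 and N7, a ring of four atoms. The migrating carbon bridges the two ends of the chain.

B: Then my questions are these. How high is the top of the path? Where along the bond changes does it lie? And how do the two bonds to C3 stand at each place we look?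

A: Two conventions come in ahead of any number. On energies, barriers are counted from the minimum at the reactant end of the path; unless something else is named they are given in electronic energy, in the gas phase, at B3LYP-D3(BJ)/def2-SVP. On the bonding, bond orders are Wiberg bond orders in the IAO basis and charges are IAO charges.

B: Fine. Take a place in the middle of the stretch and look at C3 between its two partners.

A: There the calculation finds that at 49% of the stretch of the path in which the bonds change the electronic energy at B3LYP-D3(BJ)/def2-SVP in the gas phase is 52.3 kcal/mol above the minimum at the reactant end of the path, with N7-C3 at 1.56 Å (bond order 0.71), C1-C3 at 1.77 Å (0.70).

B: I will leave those two bond orders as they stand. Where does each bond pass the midpoint of its own change?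

A: For the new bond, N7-C3 reaches half of its change at 42% of the stretch of the path in which the bonds change. For the old one, C1-C3 reaches half of its change at 62% of that stretch.

B: And the saddle point itself, where is it?

A: On the same scale, the transition state comes at 62% of that stretch. As a verdict on its position, judged by how far the bond changes have come, the transition state is late.

B: Is there any pause on the way, an intermediate with C3 held by both atoms?

A: In the computed profile the path has a single stage.

B: Now the height.

A: The top of this path corresponds to a barrier in electronic energy above the minimum at the reactant end of the path at B3LYP-D3(BJ)/def2-SVP in the gas phase that comes to 54.4 kcal/mol. A single-point refinement on the same geometries yields a barrier in electronic energy above the minimum at the reactant end of the path at ωB97M-V/def2-TZVP//B3LYP-D3(BJ)/def2-SVP in the gas phase that comes to 58.2 kcal/mol.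

B: Then go past the top to the product end of the stretch. What I want to see there is the distance from C3 to C1, the contact of C3 with N7, and the energy.

A: Close to that end, at 99% of the stretch of the path in which the bonds change the electronic energy at B3LYP-D3(BJ)/def2-SVP in the gas phase is 37.1 kcal/mol above the minimum at the reactant end of the path, with N7-C3 at 1.36 Å (bond order 1.13), C1-C3 at 2.33 Å (0.06).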